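Question: what does the step `C/[N:6]=[NH+:8]\[CH-:3]C.C[CH3:7]>>C[NH:6][NH:8][CH:3](C)[CH2:7]C` do to its bonds, and what margin belongs on the barrier of a further step of its class?

As drawn, C3 bears a methyl group, one hydrogen and a formal negative charge; its neighbour N8 bears one hydrogen and a formal positive charge; N6, at the other end of the chain, bears a methyl group. C7 bears a methyl group, H7 and two further hydrogens. Sorted by what happens to the bonds, this step stands with steps that start from two molecules, from a public data set, recomputed at one level, in which likewise a carbon-carbon bond forms, a hydrogen-nitrogen bond forms, a carbon-hydrogen bond breaks and a nitrogen-nitrogen double bond becomes a single bond. Membership goes by the changing bonds and by which of them share an atom, not by what else the molecules bear; the largest member has 9 non-hydrogen atoms.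

The molecule `C[CH-:3]/[NH+:8]=[N:6]\C` is an open chain of C3, N8 and N6, neutral overall, with N8-N6 as its double bond. Its partner `C[CH3:7]` is ethane. In this step C3-C7 forms and joins the two molecules. C7-H7 breaks, and H7 passes to N6 as the new N6-H7 bond. N8-N6 drops to a single bond. At the saddle point the reacting atoms C3, N8, N6, H7 and C7 form a ring of five atoms. In the product `C[CH2:7][CH:3](C)[NH:8][NH:6]C`, C3 now bears an ethyl group through C7, N6 now bears the former H7 beside its methyl group, and the formal charges on C3 and N8 are gone.

B3LYP-D3(BJ)/def2-SVP, gas phase, for energies, geometries and harmonic frequencies alike; in this class two molecules meet at the saddle point, and both barriers count from the separated molecules. To the electronic barrier is added the change in zero-point energy, the energy that a molecule's vibrations keep even at absolute zero. This step's barrier: 40.5 kcal/mol in electronic energy, 39.1 kcal/mol with zero-point energy; the correction is -1.4 kcal/mol. Four in five of 36 counted steps of the class show a correction from -2.0 kcal/mol to -0.4 kcal/mol, median -1.1 kcal/mol; this step's correction lies inside that range. With 1.1 kcal/mol taken off, the electronic barrier met the barrier with zero-point energy within 0.9 kcal/mol in at least four of five counted steps; the same serves for a further step of the class. Here: 39.4 kcal/mol with the median correction, 39.1 kcal/mol by the calculation: 0.3 kcal/mol apart, inside the margin.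

How often such an estimate holds was counted on some computed cases of the class; for further cases it may hold less often.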